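Bonds to make and break, read off `Clc1ccc(/[CH:6]=[CH:8]\[CH2:2][N:1]=[N+:9]=[N-:5])cc1>>Clc1ccc([C@H:6]([N:5]=[N+:9]=[N-:1])[CH:8]=[CH2:2])cc1`: N5-C6 forms, N1-C2 breaks. The step drawn here, read from left to right, is a [3,3]-sigmatropic shift of an allylic azide (Winstein rearrangement). The reactant is a chain of three carbons with an azide at one end and an aryl ring at the other. C2 is a methylene carbon carrying the azide through N1. The azide runs on through the central N9, formally positive, to the terminal N5, formally negative. C2 is joined to C8, and C8 is double-bonded to C6. C6 bears one hydrogen and a benzene ring with chlorine para to C6. Across that double bond, the ring and C2 are drawn cis. In the product, C2-C8 rises to a double bond, giving a terminal methylene at C2, and C8-C6 drops to a single bond. C6 is now a stereocentre bearing N5, one hydrogen, the ring and C8. The azide hangs from N5, with N1 as its terminal, formally negative nitrogen. Electronic energies in the gas phase, barriers from the reactant at its lowest located minimum; both levels on geometries from B3LYP-D3(BJ)/def2-SVP. At B3LYP/def2-SVP this step's barrier is 29.3 kcal/mol, at B3LYP-D3(BJ)/def2-SVP 26.5 kcal/mol: a move by -2.8 kcal/mol. The moves of 141 steps computed alike in its class have the median -2.5 kcal/mol; eight of ten moves range from -3.1 kcal/mol to -1.7 kcal/mol: this step lies inside that span. For a next step computed alike, put the B3LYP-D3(BJ)/def2-SVP barrier at the B3LYP/def2-SVP barrier plus the class's median, allowance 0.8 kcal/mol: eight of ten or more of the counted steps lay inside. Taken as it is, this step's barrier at B3LYP/def2-SVP misses the one at B3LYP-D3(BJ)/def2-SVP by 2.8 kcal/mol; with the median added it reads 26.8 kcal/mol and misses by 0.3 kcal/mol: within the allowance. This step belongs to the 141 steps counted.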